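`C[CH:2]=[C:4]=O.CC(C)[CH:3]=[O:9]>>CC(C)[C@H:3]1[C@@H:2](C)[C:4](=O)[O:9]1`

`C[CH:2]=[C:4]=O.CC(C)(C)[CH:3]=[O:9]>>CC(C)(C)[C@H:3]1[C@@H:2](C)[C:4](=O)[O:9]1`

As drawn, from left to right, either reaction is a [2+2] cycloaddition of a ketene with a carbonyl compound to a beta-lactone.

Same in both: the ketene, where C2 carries a methyl group and a hydrogen and is double-bonded to C4, and C4 is double-bonded to its oxygen. Same too: the aldehyde carbonyl of the partner, where C3 carries one hydrogen and is double-bonded to O9. In both reactions two bonds form, C2-C3 and C4-O9: the methyl-bearing ketene carbon joins the carbonyl carbon, and the central ketene carbon joins the carbonyl oxygen. C2-C4 drops to a single bond, and C3-O9 drops to a single bond.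

The one change is the group on C3: an isopropyl group in the isopropyl member, a tert-butyl group in the tert-butyl member. C3 is an atom that gains a bond, which puts this group directly on a reacting atom. The group's attached carbon carries two methyl groups and a hydrogen in the isopropyl member, three methyl groups in the tert-butyl member.

Each product is a beta-lactone with a four-membered ring. Going round it: C3, C2, C4, O9. C4 keeps its carbonyl oxygen outside the ring, C2 keeps its methyl group, and C3 keeps its isopropyl or tert-butyl group.

Electronic energy and the gas phase hold for every barrier here; both levels are asked on one set of geometries, optimised at B3LYP-D3(BJ)/def2-SVP; at 1.0 kcal/mol or less a gap counts as too close to call; either member's barrier starts from the separated molecules.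

At B3LYP-D3(BJ)/def2-SVP the calculation gives 19.9 kcal/mol for the isopropyl member and 21.2 kcal/mol for the tert-butyl member: the two lie 1.3 kcal/mol apart, and the isopropyl member has the lower barrier.

For the isopropyl member the barrier at B3LYP-D3(BJ)/def2-TZVP is 22.4 kcal/mol, for the tert-butyl member it is 24.0 kcal/mol; the isopropyl member's is the lower by 1.6 kcal/mol.

Between B3LYP-D3(BJ)/def2-SVP and B3LYP-D3(BJ)/def2-TZVP the two barriers move by +2.5 kcal/mol (the isopropyl member) and +2.8 kcal/mol (the tert-butyl member); taken as the tert-butyl member's barrier less the isopropyl member's, the gap is +1.3 kcal/mol at B3LYP-D3(BJ)/def2-SVP and +1.6 kcal/mol at B3LYP-D3(BJ)/def2-TZVP, a move of 0.3 kcal/mol.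

Taking the counted pairs of the class together, 461 pairs of 357 reactions, 2.8 kcal/mol is the median size of a barrier's move and 0.4 kcal/mol that of a gap's; eight of ten gaps move by 0.8 kcal/mol or less; of the 338 pairs whose gap is called at B3LYP-D3(BJ)/def2-SVP, the order is kept at B3LYP-D3(BJ)/def2-TZVP by 323, turned round by none and too close to call for 15; this pair is one of those counted.

Turning to a further pair of the class, the gap at B3LYP-D3(BJ)/def2-TZVP is usually found within 0.8 kcal/mol of the gap at B3LYP-D3(BJ)/def2-SVP; a barrier by itself moves by 2.8 kcal/mol in the median, at least twice as far as a gap (0.4 kcal/mol); how true either level is lies outside these numbers.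

This pair's gap moves by 0.3 kcal/mol, within the 0.8 kcal/mol that eight of ten keep; and the order stands: the lower barrier is the isopropyl member's at B3LYP-D3(BJ)/def2-SVP and at B3LYP-D3(BJ)/def2-TZVP.

How often such an estimate holds was counted on some computed cases of the class; for further cases it may hold less often.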